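What the forecaster had in this case was the structures, the list of bonds that change, the level and the medium; what it lacked was any number from the calculation. The step as drawn is `C[C@@]1(CO)C[C@@H:4]2[CH:9]=[N:1][C@@:8]1(C)[N:6]=[N:5]2>>C[C@@]1(CO)C[CH:4]=[CH:9][N:1]=[C:8]1C.[N:5]#[N:6]`. As drawn, from left to right, this step is a retro-Diels-Alder loss of dinitrogen from the bicyclic adduct of an azine and an alkene.

The reactant holds a six-membered ring made of a quaternary carbon, a methylene, C4, C9, N1 and C8, and the pair N5 and N6 bridges C4 and C8. The quaternary carbon carries a methyl group and a hydroxymethyl group and is bonded to C8. C8 carries a methyl group of its own and is also bonded to N1 and N6, while C4 is a methine bonded to N5, C9 and the methylene. One double bond joins C9 to N1, and another joins N5 to N6. As drawn, C8-N6 and N5-C4 break, and the two nitrogens leave as dinitrogen. C8-N1 and C4-C9 each rise to a double bond, N5-N6 rises to a triple bond, and C9-N1 drops to a single bond.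

The forecaster reasoned that the release of a very stable diatomic would give the step a large driving force. It reasoned that a bicycle of this sort, with unsaturation in the remaining ring, should give up its nitrogen readily. The forecaster inferred a figure for the barrier from these two points. The forecaster judged that the two breaking bonds would differ. It argued that positive or radical character should build more easily at the fully substituted C8 than at the methine C4. The forecaster expected C8-N6 to stretch further than N5-C4. The forecaster thought that the fragment left behind should already be partly delocalised at the saddle point. The forecaster pictured both bonds as short of full separation, and it concluded that the transition state would be central.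

The two distances come first. For the bond at the substituted carbon, the optimised structures have C8-N6 at 1.52 Å at the reactant end of the path and C8-N6 at 1.81 Å at the transition state. The forecast of 2.15 Å for C8-N6 was 0.34 Å too long. The bond at the methine carbon comes next, with N5-C4 at 1.51 Å at the reactant end of the path and N5-C4 at 1.85 Å at the transition state. The forecast of 1.95 Å for N5-C4 was 0.10 Å too long, which counts as a hit. N5-C4 at the transition state, 1.85 Å, is longer than C8-N6, 1.81 Å.

Distances alone leave open how much of each bond survives. By bond order is meant the Wiberg bond order in the IAO basis, by charge the IAO charge, at B3LYP-D3(BJ)/def2-SVP. The two breaking bonds carry a bond order of 0.57 for C8-N6 at the transition state and a bond order of 0.56 for N5-C4. The nitrogen pair shows a bond order of 2.34 for N6-N5. Around the ring the calculation has a bond order of 1.24 for C8-N1, a bond order of 1.25 for C4-C9 and a bond order of 1.56 for C9-N1.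

How far have the two breaking bonds come? C8-N6 has made 38% of its change in bond order, and N5-C4 has made 40% of its change in bond order. On average the two breaking bonds stand at 39% of their change in bond order. The blind forecast that the transition state would be central does not hold: this is an early transition state. N5-C4 and C8-N6 are about equally far along at the transition state. Along the path the bonds change in one stage, and along the path N5-C4 and C8-N6 change together. The motion across the crest of the path has a single imaginary frequency of 499i cm-1. C8-N6 makes up 42% of the stretching of the two breaking bonds in the imaginary mode, and N5-C4 makes up 58% of the stretching of the two breaking bonds in the imaginary mode.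

Energy remains to be treated. What follows is electronic energy at PBE0-D3(BJ)/def2-SVP on geometries from B3LYP-D3(BJ)/def2-SVP in the gas phase wherever nothing else is named, with each barrier counted from the minimum at the reactant end of the path. For the step as a whole, the calculation has a reaction energy of -22.8 kcal/mol in electronic energy between the minima at the two ends of the path at PBE0-D3(BJ)/def2-SVP//B3LYP-D3(BJ)/def2-SVP in the gas phase. The climb to the crest comes out as a barrier in electronic energy above the minimum at the reactant end of the path at PBE0-D3(BJ)/def2-SVP//B3LYP-D3(BJ)/def2-SVP in the gas phase that comes to 10.9 kcal/mol. The blind forecast of 23.0 kcal/mol for the barrier in electronic energy above the minimum at the reactant end of the path at PBE0-D3(BJ)/def2-SVP//B3LYP-D3(BJ)/def2-SVP in the gas phase was 12.1 kcal/mol too high. This step's reaction energy is better taken from ωB97M-V/def2-TZVP, which on the same geometries gives -34.2 kcal/mol.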